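`O=[N+]([O-])c1ccc([N:7]=[N+:9]=[N-:4])cc1.FC(F)(F)C[C:6]#[CH:2]`

Study note: one saddle point, several numbers called the barrier. Look at the drawn groups. The para-nitrophenyl ring sits on N7 of the azide, N9 is the middle nitrogen, and N4 is the bare terminal one. On the alkyne, C2 carries a hydrogen and C6 carries the trifluoroethyl group. Written out: `O=[N+]([O-])c1ccc([N:7]=[N+:9]=[N-:4])cc1.FC(F)(F)C[C:6]#[CH:2]>>O=[N+]([O-])c1ccc(-[n:7]2[n:9][n:4][c:6](CC(F)(F)F)[cH:2]2)cc1`. The step drawn here, read from left to right, is a 1,3-dipolar cycloaddition of an azide to an alkyne. New bonds N7-C2 and N4-C6 close a five-membered ring, with the trifluoroethyl group on the ring carbon next to N4.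

Now the forecast made from the structures. One would expect the nitro group to leave N4 less electron rich. The trifluoroethyl group should pull density out of the alkyne by induction. The forecaster reasoned that two electron-poor partners would have no strongly matched frontier pairing. It expected the barrier to stay near that of a plain aryl azide with a plain terminal alkyne. The forecaster reasoned that trading the triple bond and the azide pi system for a ring with two new sigma bonds would be strongly exothermic.

Time for energies: here the level is ωB97M-V/def2-TZVP//B3LYP-D3(BJ)/def2-SVP in the gas phase, energies are told in electronic energy and a barrier is measured from the separated molecules, save where something else is named. This step has a barrier that comes to 19.5 kcal/mol above the separated molecules, in electronic energy at ωB97M-V/def2-TZVP//B3LYP-D3(BJ)/def2-SVP in the gas phase. The blind forecast of 24.0 kcal/mol for the barrier in electronic energy above the separated molecules at ωB97M-V/def2-TZVP//B3LYP-D3(BJ)/def2-SVP in the gas phase proved 4.5 kcal/mol too high.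

Next, keep the geometries and change the method. With the saddle point and the minima on both sides kept as optimised at B3LYP-D3(BJ)/def2-SVP, the barrier in electronic energy above the separated molecules in the gas phase comes to 13.5 kcal/mol at B3LYP-D3(BJ)/def2-SVP, 12.2 kcal/mol at B3LYP-D3(BJ)/6-31G(d), 16.8 kcal/mol at B3LYP-D3(BJ)/def2-TZVP, 13.5 kcal/mol at PBE0-D3(BJ)/def2-SVP and 19.5 kcal/mol at ωB97M-V/def2-TZVP. Measured against the geometry's own level, going from B3LYP-D3(BJ)/def2-SVP to B3LYP-D3(BJ)/6-31G(d)//B3LYP-D3(BJ)/def2-SVP, in electronic energy in the gas phase, lowers the barrier, counted from the separated molecules, by 1.3 kcal/mol. With a new basis set on the same functional, going from B3LYP-D3(BJ)/def2-SVP to B3LYP-D3(BJ)/def2-TZVP//B3LYP-D3(BJ)/def2-SVP, in electronic energy in the gas phase, raises the barrier, counted from the separated molecules, by 3.3 kcal/mol. With the functional swapped, going from B3LYP-D3(BJ)/def2-SVP to PBE0-D3(BJ)/def2-SVP//B3LYP-D3(BJ)/def2-SVP, in electronic energy in the gas phase, moves the barrier, counted from the separated molecules, by 0.0 kcal/mol: the two values count as about the same.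

Two continuum treatments for each of two solvents remain. For one solvent, the barrier, counted from the separated molecules, rises by 1.6 kcal/mol on the way from the gas phase into a conductor-like polarizable continuum model of acetonitrile, at B3LYP-D3(BJ)/def2-SVP, in electronic energy, and the barrier, counted from the separated molecules, moves by 0.5 kcal/mol on the way from the gas phase into the SMD (solvation model based on density) continuum model of acetonitrile, at B3LYP-D3(BJ)/def2-SVP, in electronic energy: the two values count as about the same. For the other, the barrier, counted from the separated molecules, moves by 0.9 kcal/mol on the way from the gas phase into a conductor-like polarizable continuum model of toluene, at B3LYP-D3(BJ)/def2-SVP, in electronic energy: the two values count as about the same, and the barrier, counted from the separated molecules, moves by 0.3 kcal/mol on the way from the gas phase into the SMD (solvation model based on density) continuum model of toluene, at B3LYP-D3(BJ)/def2-SVP, in electronic energy: the two values count as about the same.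

Where does the step lead? The path ends with a reaction energy of -68.1 kcal/mol between the minima at the two ends of the path, in electronic energy at ωB97M-V/def2-TZVP//B3LYP-D3(BJ)/def2-SVP in the gas phase. The calculation also gives a reaction energy of -66.2 kcal/mol between the minima at the two ends of the path, in electronic energy at B3LYP-D3(BJ)/def2-SVP in the gas phase. The two sides show a reaction energy of -72.3 kcal/mol between the separate, relaxed molecules of the two sides, in electronic energy at ωB97M-V/def2-TZVP//B3LYP-D3(BJ)/def2-SVP in the gas phase. The blind forecast of -60.0 kcal/mol for the reaction energy in electronic energy between the separate, relaxed molecules of the two sides at ωB97M-V/def2-TZVP//B3LYP-D3(BJ)/def2-SVP in the gas phase proved 12.3 kcal/mol too high.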